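`CC(=O)c1ccc([C@H:8]2[CH:2]=[CH:7][CH2:9][O:4][S@:3]2=O)cc1>>CC(=O)c1ccc(/[CH:8]=[CH:2]/[CH:7]=[CH2:9])cc1.O=[S:3]=[O:4]`

`O=[S@:3]1[O:4][CH2:9][CH:7]=[CH:2][C@H:8]1C1CCCC1>>O=[S:3]=[O:4].C1CCC(/[CH:8]=[CH:2]/[CH:7]=[CH2:9])C1`

Taken from left to right as drawn, the one reaction is a retro-hetero-Diels-Alder loss of sulfur dioxide from a sultine to a diene and so is the other.

The single change between the two structures is the group on C8: the 4-acetylphenyl member carries a 4-acetylphenyl group there, the cyclopentyl member a cyclopentyl group. On the left-hand side of each reaction stands one molecule, a six-membered ring that runs from C8 through C2, C7, C9, O4 and S3 back to C8, with a double bond between C2 and C7 and a second oxygen on S3 outside the ring. On the right-hand side stand two molecules: an open chain of four carbons from C8 to C9, and sulfur dioxide, made up of S3, O4 and that second oxygen. In both members, two bonds of the ring are gone: C8-S3 breaks and C9-O4 breaks. The right-hand side also has double bonds that the left-hand side lacks. C8-C2 rises to a double bond, C7-C9 rises to a double bond and O4-S3 rises to a double bond, while C2-C7 drops to a single bond. The changed group stands directly on C8, one of the atoms whose bonds change. On the left-hand side, C8 is the ring carbon bonded to S3; on the right-hand side, C8 is the end of the diene that bears the group.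

A reaction energy is, for both members, the difference between the separate, relaxed molecules of the two sides, left-hand side subtracted from right-hand side; two reaction energies within 1.0 kcal/mol of each other are too close to call; otherwise the more negative one is named as the lower; reactants and products keep their gas-phase structures, and the solvent model is applied to these in a single-point calculation; the reaction energies compared are electronic ones, from the single level B3LYP-D3(BJ)/def2-SVP.

The reaction energies in the gas phase are 11.4 kcal/mol (the 4-acetylphenyl member) and 15.4 kcal/mol (the cyclopentyl member), so that the 4-acetylphenyl member lies 4.0 kcal/mol lower.

In a conductor-like polarizable continuum model of acetonitrile, 10.8 kcal/mol is computed as the reaction energy of the 4-acetylphenyl member, 15.5 kcal/mol as that of the cyclopentyl member; the difference comes to 4.7 kcal/mol, and the lower value belongs to the 4-acetylphenyl member.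

The cyclopentyl member's reaction energy less the 4-acetylphenyl member's equals the energy of an exchange on paper, in which the cyclopentyl member's reaction runs forwards and the 4-acetylphenyl member's backwards.

The 4-acetylphenyl member's reaction energy shifts by -0.6 kcal/mol between the gas phase and the conductor-like model of acetonitrile; the cyclopentyl member's shifts by +0.1 kcal/mol; the difference reads +4.0 kcal/mol in the gas phase and +4.7 kcal/mol in the conductor-like model of acetonitrile and so changes by 0.7 kcal/mol.

In this class, where 240 pairs of 221 reactions are counted, the median shift of a reaction energy is 0.6 kcal/mol in size, the median change of a difference 0.3 kcal/mol; eight in ten differences change by 0.7 kcal/mol or less; for the 132 pairs that can be ranked in the gas phase, the ranking in the conductor-like model of acetonitrile is the same in 120, reversed in none and too close to call in 12; this pair was itself counted.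

For a pair of the class that was not counted, the difference in the gas phase is kept as the estimate in the conductor-like model of acetonitrile, with 0.7 kcal/mol either way covering eight cases out of ten; the ranking is kept in 120 of 132 ranked pairs; one reaction energy alone shifts by 0.6 kcal/mol in the median, at least double the 0.3 kcal/mol of a difference; whether the continuum model is right in itself, these counts do not say.

For this pair the rule is off by 0.7 kcal/mol, a miss within the 0.7 kcal/mol that covers eight pairs in ten; and the 4-acetylphenyl member keeps the lower reaction energy from the gas phase to the conductor-like model of acetonitrile.

How often such an estimate holds was counted on some computed cases of the class; for further cases it may hold less often.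

The def2-SVP basis is too small for the bonds of oxidised sulfur. On the same geometries the more reliable ωB97M-V/def2-TZVP gives gas-phase reaction energies of +6.2 kcal/mol for the 4-acetylphenyl member and +7.5 kcal/mol for the cyclopentyl member.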